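`C=[C:4](/[CH:3]=[CH:9]\C)[CH2:5][NH2:7]`

How far does the barrier of this amine's break-up differ between two kinds of calculation, and what do I allow for on a next step of its kind?

Start with the groups as drawn. C5 is a methylene that carries the amino nitrogen N7 and is bonded to C4; C4 bears a terminal methylene and C3; C3 is double-bonded to C9, and C9 bears a methyl group. The step as drawn is `C=[C:4](/[CH:3]=[CH:9]\C)[CH2:5][NH2:7]>>[NH:7]=[CH2:5].C=[C:4]=[CH:3][CH2:9]C`. In this step a carbon-hydrogen bond forms, a carbon-carbon bond breaks, a hydrogen-nitrogen bond breaks, a carbon-carbon single bond becomes a double bond, a carbon-nitrogen single bond becomes a double bond and a carbon-carbon double bond becomes a single bond; the steps of its class, steps that start from one molecule, taken from two public data sets and computed anew, all share this pattern of bonds between the same elements. In the steps of one class the same bonds change and the same ones share an atom; the members have at most 10 non-hydrogen atoms.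

Now the step itself. The reactant `C=[C:4](/[CH:3]=[CH:9]\C)[CH2:5][NH2:7]` is a primary amine on a conjugated diene, one molecule that gives two. The hydrogen H7 passes from N7 to C9: the C9-H7 bond forms and the N7-H7 bond breaks. C5-C4 breaks too. C5-N7 rises to a double bond, C4-C3 rises to a double bond, and C3-C9 drops to a single bond. At the saddle point the reacting atoms H7, N7, C5, C4, C3 and C9 form a ring of six atoms. One product, `[CH2:5]=[NH:7]`, is an imine. The other, `C=[C:4]=[CH:3][CH2:9]C`, is an allene: C4 now bears two double bonds, and C9 now bears the former H7 beside the methyl group.

On geometries from B3LYP-D3(BJ)/def2-SVP throughout: electronic energies in the gas phase, with barriers from the minimum at the reactant end of the path. This step's barrier reads 63.3 kcal/mol at M06-2X/def2-TZVP and 64.7 kcal/mol at ωB97M-V/def2-TZVP, a move by +1.4 kcal/mol. Over 62 steps of the class, computed alike, that change has a median of +1.4 kcal/mol; its middle eight tenths run from -0.2 kcal/mol to +2.1 kcal/mol: this step lies inside that span. A median move of +1.4 kcal/mol is less than the scatter around it: the allowance counts for more than the median; for a next step computed alike expect the barrier at ωB97M-V/def2-TZVP within 1.6 kcal/mol of its barrier at M06-2X/def2-TZVP plus the class's median: the sum lay that near in eight of ten or more of the steps counted. If nothing is added, this step's barrier at M06-2X/def2-TZVP is 1.4 kcal/mol off the one at ωB97M-V/def2-TZVP; once the median is added the distance is 0.0 kcal/mol (the sum: 64.7 kcal/mol): within the allowance. The 62 steps counted include this step.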